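`[CH:8]#[N+:5][NH-:9].CC(C)O[CH:4]=[CH2:7]`

Five atoms make up the ring in which everything happens: C8, N5 and N9 from `[CH:8]#[N+:5][NH-:9]`, and C4 and C7 from `CC(C)O[CH:4]=[CH2:7]`. In the three-atom partner, C8 is a terminal carbon drawn with a triple bond to N5, N5 carries a formal positive charge, and N9 carries a hydrogen and a formal negative charge. In the other partner, C4 bears the isopropoxy oxygen and C7 is the methylene end of the double bond. The product `CC(C)O[C@H:4]1[NH:9][N:5]=[CH:8][CH2:7]1` is a five-membered ring. Reading one drawing against the other, two bonds form: C8-C7 is a new bond, and N9-C4 is a new bond. The bond C8-N5 drops to a double bond, and C7-C4 drops to a single bond.

The drawings say nothing on timing or cost. What has to be known? Where on the path does the energy reach its top? How long are the two new bonds there? Do the two bonds change as a pair or in sequence? How high is the barrier?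

Two conventions are needed before any number can be read. On the bonds, by bond order is meant the Wiberg bond order in the IAO basis. On the energies, what follows is electronic energy at B3LYP-D3(BJ)/def2-SVP in the gas phase wherever nothing else is named, with each barrier counted from the complex of the two partners.

The place to look is the top of the profile, and the things to check there are the two gaps that must shut, the carbon-carbon one and the nitrogen-carbon one. In the calculation, 24% into the stretch of the path in which the bonds change, the electronic energy at B3LYP-D3(BJ)/def2-SVP in the gas phase stands at 9.4 kcal/mol above the complex of the two partners; C8-C7 is 2.19 Å long (bond order 0.31), N9-C4 is 2.71 Å long (0.14).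

A sceptic asks next what that height is as a barrier, and whether a second method tells it differently. The path's own level yields a 9.4 kcal/mol barrier in electronic energy above the complex of the two partners at B3LYP-D3(BJ)/def2-SVP in the gas phase. On the same geometries the second method returns a 12.3 kcal/mol barrier in electronic energy above the complex of the two partners at ωB97M-V/def2-TZVP//B3LYP-D3(BJ)/def2-SVP in the gas phase.

Beyond the top, the same two distances are worth a second look, with the energy beside them. What matters now is the state of each gap once the system has passed the summit. The computed path shows that 74% into the stretch of the path in which the bonds change, the electronic energy at B3LYP-D3(BJ)/def2-SVP in the gas phase stands at 22.0 kcal/mol below the complex of the two partners; C8-C7 is 1.54 Å long (bond order 0.96), N9-C4 is 2.11 Å long (0.62).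

One question is still open, that of pair or sequence. Followed over the whole stretch, along the path C8-C7 changes before N9-C4.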